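Which ring of atoms has to be watched in `COC(OC)[C:1](=[CH2:8])[CH2:7][O:9][C:6](C)=[S:2]>>COC(OC)[C:1]([CH2:8][S:2][C:6](C)=[O:9])=[CH2:7]`? At the saddle point the reacting atoms form a ring of six atoms, S2, C6, O9, C7, C1 and C8, in a chair. What can be trusted before any energy is taken? Only the drawing, so read it atom by atom. The reactant has those six atoms as an open chain: S2 is double-bonded to C6, C6 is singly bonded to O9, O9 to C7, C7 to C1, and C1 is double-bonded to C8. In the product S2 is bonded to C8, O9 is double-bonded to C6, and C1 is double-bonded to C7. So S2-C8 forms and O9-C7 breaks. C6-O9 rises to a double bond, and so does C7-C1. S2-C6 drops to a single bond, and so does C1-C8. The methyl group stays on C6, and the carbon with its two methoxy groups stays on C1. As drawn, from left to right, this step is a concerted [3,3] rearrangement of an O-allylic thiono compound to the S-allylic thiolo compound.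

The saddle point and the minima on both sides were optimised at B3LYP-D3(BJ)/def2-SVP, and every other level here is a single point on those geometries. What has to be known next? How high is the barrier, and how far does that number differ from one level to another? Unless something else is named, an energy here is an electronic energy at B3LYP-D3(BJ)/def2-SVP in the gas phase, and a barrier is counted from the reactant at its lowest located minimum.

Begin with the differences, one level at a time. What happens on the same basis set with another functional? From B3LYP-D3(BJ)/def2-SVP to PBE0-D3(BJ)/def2-SVP//B3LYP-D3(BJ)/def2-SVP the barrier, counted from the reactant at its lowest located minimum, rises by 3.1 kcal/mol; both barriers are in electronic energy in the gas phase. What happens when the basis set is changed as well? From B3LYP-D3(BJ)/def2-SVP to ωB97X-D/def2-TZVP//B3LYP-D3(BJ)/def2-SVP the barrier, counted from the reactant at its lowest located minimum, rises by 5.0 kcal/mol; both barriers are in electronic energy in the gas phase. A sceptic asks about the neighbouring level on that basis set too. From B3LYP-D3(BJ)/def2-SVP to ωB97M-V/def2-TZVP//B3LYP-D3(BJ)/def2-SVP the barrier, counted from the reactant at its lowest located minimum, rises by 4.8 kcal/mol; both barriers are in electronic energy in the gas phase. One level remains, with a basis set of its own. From B3LYP-D3(BJ)/def2-SVP to M06-2X/6-311+G(d,p)//B3LYP-D3(BJ)/def2-SVP the barrier, counted from the reactant at its lowest located minimum, rises by 5.0 kcal/mol; both barriers are in electronic energy in the gas phase.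

A difference says nothing about the height itself, so what are the barriers? The calculation starts from a barrier of 28.2 kcal/mol in electronic energy above the reactant at its lowest located minimum at B3LYP-D3(BJ)/def2-SVP in the gas phase. Next stands a barrier of 31.3 kcal/mol in electronic energy above the reactant at its lowest located minimum at PBE0-D3(BJ)/def2-SVP//B3LYP-D3(BJ)/def2-SVP in the gas phase. Then comes a barrier of 33.2 kcal/mol in electronic energy above the reactant at its lowest located minimum at ωB97X-D/def2-TZVP//B3LYP-D3(BJ)/def2-SVP in the gas phase. Beside it stands a barrier of 33.0 kcal/mol in electronic energy above the reactant at its lowest located minimum at ωB97M-V/def2-TZVP//B3LYP-D3(BJ)/def2-SVP in the gas phase. The series closes with a barrier of 33.2 kcal/mol in electronic energy above the reactant at its lowest located minimum at M06-2X/6-311+G(d,p)//B3LYP-D3(BJ)/def2-SVP in the gas phase.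

One question is still open: what separates the two ends of the path, the reactant and the product? For the same order of levels, the calculation opens with a reaction energy of -11.8 kcal/mol in electronic energy between the reactant and the product, each at its lowest located minimum at B3LYP-D3(BJ)/def2-SVP in the gas phase. Next stands a reaction energy of -11.8 kcal/mol in electronic energy between the reactant and the product, each at its lowest located minimum at PBE0-D3(BJ)/def2-SVP//B3LYP-D3(BJ)/def2-SVP in the gas phase. Then comes a reaction energy of -13.6 kcal/mol in electronic energy between the reactant and the product, each at its lowest located minimum at ωB97X-D/def2-TZVP//B3LYP-D3(BJ)/def2-SVP in the gas phase. Beside it stands a reaction energy of -12.9 kcal/mol in electronic energy between the reactant and the product, each at its lowest located minimum at ωB97M-V/def2-TZVP//B3LYP-D3(BJ)/def2-SVP in the gas phase. The series closes with a reaction energy of -11.1 kcal/mol in electronic energy between the reactant and the product, each at its lowest located minimum at M06-2X/6-311+G(d,p)//B3LYP-D3(BJ)/def2-SVP in the gas phase.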